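Question: how far along its path does the saddle point of this step lie, and where does that place the step among others of its class?

Read off the structures of `C/[C:6](=[N:1]\c1ccco1)[O:8][c:9]1ccccc1>>C[C:6]([N:1](c1ccco1)[c:9]1ccccc1)=[O:8]`, C6 carries a methyl group and stands between two heteroatoms, doubly bonded to N1 and singly bonded to O8. N1 carries a furan ring, attached through the ring carbon next to the furan oxygen. O8 joins C6 to C9, and C9 belongs to an unsubstituted phenyl ring, with a ring carbon bearing hydrogen on each side of it. The furan ring is five-membered and holds one oxygen; the phenyl ring is six-membered and holds carbon alone. Neither ring bears a substituent beyond its one link to the rest of the molecule. The reactant `C/C(=N\c1ccco1)Oc1ccccc1` is an aryl imidate. The product `CC(=O)N(c1ccccc1)c1ccco1` is a tertiary amide whose nitrogen carries an acetyl group, a phenyl ring and a furan ring. Both structures are neutral, with no formal charges, and they are isomers: no atom enters or leaves.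

The step drawn here, read from left to right, is a Chapman rearrangement.

Four bonds change between the two structures. C9-N1 forms, and C9-O8 breaks. O8-C6 rises to a double bond, and C6-N1 drops to a single bond. Read atom by atom, the phenyl ring passes from O8 to N1, and C9 is the atom that changes partner. C6 stays bonded to both N1 and O8 throughout, and it keeps its methyl group and its three neighbours. N1 keeps the furan ring and goes from two neighbours to three: C6, C9 and the furan carbon. O8 goes from two neighbours to one, with C6 as its only partner in the product. No bond to hydrogen changes, and both rings stay intact from one end of the step to the other.

How far a bond has come means the share that it has made of its change in Wiberg bond order between the path's two ends; energies are electronic, at B3LYP-D3(BJ)/def2-SVP, in the gas phase, counted from the minimum at the reactant end of the path. This step's barrier is 44.5 kcal/mol and its reaction energy -14.1 kcal/mol. The saddle point in numbers: C9-N1 1.90 Å (bond order 0.46) and C9-O8 1.80 Å (bond order 0.50). On the mean the two forming and breaking bonds have come 48% of their way at the saddle point; the 111 steps of its class computed alike show a median of 46%, eight of ten between 45% and 47%: this step lies at the upper edge of that span, within a point of its end. Up to a reaction energy of -18.7 kcal/mol, their median, these steps make up the more downhill half, with saddle points at a median of 46%; the other half at 46%: within a point of each other: in this class the two halves do not part; this step is of the less downhill half. Beside two other classes computed alike, from the most downhill on, each with its median reaction energy and the median of how far the bonds have come at its saddle points: 279 steps of the kind a 1,3-dipolar cycloaddition of a nitrile imine to an alkene: -56.1 kcal/mol, 23%; this step's own class, 111 steps: -18.7 kcal/mol, 46%; 35 steps of the kind a [2+2] cycloreversion of a beta-lactam to an alkene and an isocyanate: +13.6 kcal/mol, 66%. Eight of ten or more of the steps of this step's class keep within one point of its median; allow for as much on a next step of the class.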